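Look at the drawing with me, and start with what sits at the reacting atoms: `CC(=O)OCc1cccc([C:9]2=[CH:10][C:5](=[O:8])[C:4](=[O:7])[O:3]2)c1>>CC(=O)OCc1cccc([C:9]([CH:10]=[C:5]=[O:8])=[O:3])c1.[C-:4]#[O+:7]`. As drawn, from left to right, this step is a loss of carbon monoxide from a furan-2,3-dione to an alpha-oxoketene.

What do you see in the reactant? You see a five-membered ring of O3, C4, C5, C10 and C9. O3 is the ring oxygen, bonded to C4 on one side and to C9 on the other. C4 carries O7 as a carbonyl oxygen, and its neighbour C5 carries O8 in the same way, with the two carbonyl groups on adjacent ring atoms. C10 bears one hydrogen and is joined to C9 by the ring's carbon-carbon double bond. And what sits on C9? A benzene ring, which has an acetoxymethyl group in the meta position to C9.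

Now the right-hand side, which holds two molecules. One is carbon monoxide, made of C4 and O7. The other is the alpha-oxoketene, an open chain that holds the remaining ring atoms. Which bonds are gone? O3-C4 breaks, and C4-C5 breaks. Which bonds are new? No new pair of atoms is joined, and the change lies in the drawn bond orders. O3-C9 rises to a double bond, and C9 is now a ketone carbon bearing the benzene ring. C10-C9 drops to a single bond, while C5-C10 rises to a double bond. C5 now stands between C10 and O8 as the central carbon of the ketene. C4-O7 rises to a triple bond, drawn with a formal negative charge on C4 and a formal positive charge on O7.

Each reaction energy is taken between the separate, relaxed molecules of the two sides; all energies are electronic energies in the gas phase; one set of geometries, optimised at B3LYP-D3(BJ)/def2-SVP, serves both levels. This step's reaction energy reads 19.0 kcal/mol at B3LYP/def2-SVP and 21.8 kcal/mol at B3LYP-D3(BJ)/def2-SVP: the reaction energy shifts by +2.8 kcal/mol. For this class (350 counted steps), the median shift is +3.0 kcal/mol, with eight of ten between +2.6 kcal/mol and +3.2 kcal/mol; this step, one of those counted, lies inside that span. On a further step of the class, the class's rule gives that step's reaction energy at B3LYP-D3(BJ)/def2-SVP as the one at B3LYP/def2-SVP plus 3.0 kcal/mol, give or take 0.4 kcal/mol, as far as that span reaches from the median; the margin tells how well the one level can stand in for the other in this class, not how accurate either is. On this step: 19.0 kcal/mol plus 3.0 kcal/mol gives 22.0 kcal/mol, against 21.8 kcal/mol at B3LYP-D3(BJ)/def2-SVP; the two values lie 0.2 kcal/mol apart, inside the margin. For steps of this kind the more reliable ωB97M-V/def2-TZVP puts the reaction energy about 8 kcal/mol lower than B3LYP-D3(BJ)/def2-SVP does, which would make it about +14 kcal/mol for this step.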